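What could the forecaster see? It saw the drawn structures, the two bonds marked to change, the level and the medium. It saw no energy, no length and no charge from the calculation. The reaction as it was given:

`CCOC(=O)c1ccc[c:9]([N+:4]#[C-:3])c1>>CCOC(=O)c1ccc[c:9]([C:3]#[N:4])c1`

The step drawn here, read from left to right, is a rearrangement of an isocyanide to a nitrile.

On the left the ring carbon C9 carries N4, and N4 is triple-bonded to the terminal carbon C3. On the right C9 carries C3, and C3 is triple-bonded to N4. So C9-C3 forms and C9-N4 breaks. The ester group stands meta to C9.

The forecaster pictured a triangular transition state, with C9 bound to both ends of the carbon-nitrogen unit at once. It reasoned that this three-membered arrangement would be costly. The forecaster assumed that an aryl group would behave much like a simple alkyl group, perhaps slightly better. The meta ester group was thought to help a little through inductive withdrawal. The forecaster judged that entropy would change little in so tight a rearrangement. It reasoned that the free-energy barrier should therefore stay close to the electronic one. A clearly exothermic step should pull the transition state somewhat toward the reactant. The forecaster argued that the triangular geometry would force the two distances to C9 to be nearly equal. It concluded that the transition state would be central. It guessed one value for the barrier and one length for each of C9-C3 and C9-N4, with C9-N4 marginally the shorter.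

What has to be known first is the height of the climb, and a height needs a zero. Barriers are counted from the reactant at its lowest located minimum; unless something else is named they are given in free energy (harmonic, 1 M), in the gas phase, at ωB97M-V/def2-TZVP//B3LYP-D3(BJ)/def2-SVP.

How do the two ends of the step lie to each other? The calculation has a reaction energy of -19.4 kcal/mol in free energy (harmonic, 1 M) between the separate, relaxed molecules of the two sides at ωB97M-V/def2-TZVP//B3LYP-D3(BJ)/def2-SVP in the gas phase.

And how high is the saddle point between them? One functional alone would be thin evidence, so several are worth asking. Keeping the structures of the saddle point and of the minima on both sides as B3LYP-D3(BJ)/def2-SVP gave them, the barrier in free energy (harmonic, 1 M) above the reactant at its lowest located minimum in the gas phase is 40.8 kcal/mol at B3LYP-D3(BJ)/def2-SVP, 38.0 kcal/mol at B3LYP-D3(BJ)/def2-TZVP, 37.0 kcal/mol at M06-2X/6-31G(d), 36.5 kcal/mol at PBE0-D3(BJ)/def2-TZVP and 35.7 kcal/mol at ωB97M-V/def2-TZVP. The blind forecast of 37.0 kcal/mol for the barrier in free energy (harmonic, 1 M) above the reactant at its lowest located minimum at ωB97M-V/def2-TZVP//B3LYP-D3(BJ)/def2-SVP in the gas phase was 1.3 kcal/mol too high, which counts as a hit.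

Does a surrounding medium move that climb? Two continuum models can answer this. Going from the gas phase to the SMD (solvation model based on density) continuum model of acetonitrile at B3LYP-D3(BJ)/def2-SVP, in electronic energy, moves the barrier, counted from the reactant at its lowest located minimum, by 0.4 kcal/mol, which counts as about the same. Going from the gas phase to the SMD (solvation model based on density) continuum model of toluene at B3LYP-D3(BJ)/def2-SVP, in electronic energy, moves the barrier, counted from the reactant at its lowest located minimum, by 0.2 kcal/mol, which counts as about the same.

The next thing to ask is how the bonds change along the way. Along the path the bonds change in one stage.

Where, then, do the two bonds stand at the saddle point? For the new bond the calculation has C9-C3 at 1.44 Å at the product end of the path and C9-C3 at 1.64 Å at the transition state. The forecast of 1.85 Å for C9-C3 was 0.21 Å too long.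

For the other bond the optimised structures have C9-N4 at 1.38 Å at the reactant end of the path and C9-N4 at 1.78 Å at the transition state. The forecast of 1.80 Å for C9-N4 was 0.02 Å too long, which counts as a hit.

Lengths alone leave open how far the bonding has moved, and that needs a measure. By bond order is meant the Wiberg bond order in the IAO basis, by charge the IAO charge, at B3LYP-D3(BJ)/def2-SVP.

Does charge shift among the three reacting atoms? The ring carbon shows a charge of 0.09 e on C9 at the reactant end of the path and a charge of 0.10 e on C9 at the transition state. The nitrogen shows a charge of -0.10 e on N4 at the reactant end of the path and a charge of -0.17 e on N4 at the transition state. The terminal carbon shows a charge of -0.07 e on C3 at the reactant end of the path and a charge of -0.06 e on C3 at the transition state.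

Last comes the question of how far along the path the saddle point sits. The optimised saddle point has a C9-C3 bond order of 0.68 and a C9-N4 bond order of 0.45. C9-C3 has covered 62% of the way to its product bond order, and C9-N4 has covered 59% of the way to its product bond order. The two forming and breaking bonds have made 60% of their change in bond order on average. The blind forecast that the transition state would be central does not hold: this is a late transition state.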